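`C[CH2:8][OH:9].C1COC(C[CH:5]=[O:1])O1>>C[CH:8]=[O:9].C1COC(C[CH2:5][OH:1])O1`

`C[CH2:8][OH:9].c1cc(C[CH:5]=[O:1])ccn1>>C[CH:8]=[O:9].c1cc(C[CH2:5][OH:1])ccn1`

Taken from left to right as drawn, the one reaction is an uncatalysed transfer of two hydrogens from an alcohol to a carbonyl group and so is the other.

The single change between the two reactions is the group carried by the aldehyde: a 1,3-dioxolan-2-yl group in the 1,3-dioxolan-2-yl member, a 4-pyridyl group in the 4-pyridyl member. On the left-hand side of each reaction stand ethanol and the aldehyde bearing that group; on the right-hand side stand acetaldehyde and the primary alcohol bearing it. The bonds that change are common to both members. The right-hand side has H8-C5 and H9-O1, which the left-hand side lacks, and H8-C8 and O9-H9 are gone. C8-O9 rises to a double bond, and C5-O1 drops to a single bond. The changed group stands on no atom whose bonds change, and next to none: on each side of each reaction, a methylene carbon lies between the group and C5, which places the group further off. That methylene is bonded to the ring carbon between the two ring oxygens in the 1,3-dioxolan-2-yl member, and to the ring carbon opposite the ring nitrogen in the 4-pyridyl member. On the left-hand side, C8, O9, H9 and H8 belong to ethanol, a separate molecule from the one that carries the group.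

A difference of 1.0 kcal/mol or less is too close to call; above that, the lower reaction energy is the more negative or less positive one; at neither level is a structure relaxed again: reactants and products stand as optimised at B3LYP-D3(BJ)/def2-SVP; a reaction energy is, for both members, the difference between the separate, relaxed molecules of the two sides, left-hand side subtracted from right-hand side; neither the kind of energy nor the medium changes: each number is an electronic reaction energy in the gas phase.

The 1,3-dioxolan-2-yl member has a reaction energy of -4.6 kcal/mol at B3LYP-D3(BJ)/def2-SVP, the 4-pyridyl member one of -3.3 kcal/mol; the 1,3-dioxolan-2-yl member's reaction energy is the lower of the two, by 1.3 kcal/mol.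

At ωB97M-V/def2-TZVP the 1,3-dioxolan-2-yl member shows a reaction energy of -3.5 kcal/mol, the 4-pyridyl member one of -2.9 kcal/mol; with a difference of 0.6 kcal/mol no lower member is named.

The difference, the 4-pyridyl member's reaction energy less the 1,3-dioxolan-2-yl member's, is what a formal exchange would cost or give: the 4-pyridyl member's reaction forwards together with the 1,3-dioxolan-2-yl member's backwards.

The shifts from B3LYP-D3(BJ)/def2-SVP to ωB97M-V/def2-TZVP are +1.1 kcal/mol (the 1,3-dioxolan-2-yl member) and +0.4 kcal/mol (the 4-pyridyl member): the difference goes from +1.3 kcal/mol to +0.6 kcal/mol, a change of 0.7 kcal/mol.

From 225 reactions of this class 249 pairs were formed and counted: a reaction energy shifts by 0.6 kcal/mol in the median, a difference by 0.5 kcal/mol (sizes only); eight in ten differences change by 1.2 kcal/mol at most; of 157 pairs with a lower member at B3LYP-D3(BJ)/def2-SVP, that member is still the lower at ωB97M-V/def2-TZVP in 139, the other one in none, and the call is too close in 18; that count includes this pair.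

Looking ahead to the next pair of this class, the difference at ωB97M-V/def2-TZVP can be put equal to the one at B3LYP-D3(BJ)/def2-SVP, a rule that is off by 1.2 kcal/mol or less eight times out of ten; the lower member stays the lower in 139 of 157 pairs that can be ranked; the 0.5 kcal/mol of a difference compares with 0.6 kcal/mol for a reaction energy on its own: larger, though not double; the 1.2 kcal/mol reflects how the differences scatter, not how accurate either level is.

Held against that rule, this pair's difference changes by 0.7 kcal/mol, within the rule's 1.2 kcal/mol; and a ranking is possible at B3LYP-D3(BJ)/def2-SVP (the 1,3-dioxolan-2-yl member lower) but not at ωB97M-V/def2-TZVP.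

How often such an estimate holds was counted on some computed cases of the class; for further cases it may hold less often.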